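A: On the left of `CO[C:3]1=[C:1](F)[CH2:2][N:6]=[N:7][CH2:8]1>>CO[C:3]([C:1](F)=[CH2:2])=[CH2:8].[N:6]#[N:7]`, the methoxy group sits on C3 and the fluorine on C1, and those two carbons share the ring double bond.

B: And what stands next to them?

A: C1 is joined to the methylene carbon C2, and C3 to the methylene carbon C8. Those methylene carbons carry N6 and N7, which are doubly bonded to each other. Read as drawn, the ring of `COC1=C(F)CN=NC1` has six atoms.

B: What has to change to reach the right-hand side?

A: C2-N6 and C8-N7 break. C2-C1 and C3-C8 each rise to a double bond, and C1-C3 drops to a single bond. The two nitrogens leave as `N#N`, and the diene `C=C(F)C(=C)OC` remains.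

B: How would you name it?

A: As drawn, from left to right, this step is a retro-Diels-Alder loss of dinitrogen from a 3,6-dihydropyridazine to a diene.

B: What would one expect from the structures alone?

A: The forecaster reasoned that the great stability of dinitrogen should make the step exothermic. It thought that neither substituent would destabilise the diene. The forecaster argued that the forming triple bond should pull the saddle point down. It also thought that both substituents should stabilise partial positive character at C3 and C1. That should nudge the barrier slightly below that of the unsubstituted parent.

B: Before any energy, what convention are we using?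

A: What follows is electronic energy at ωB97M-V/def2-TZVP on geometries from B3LYP-D3(BJ)/def2-SVP in the gas phase wherever nothing else is named, with each barrier counted from the reactant at its lowest located minimum.

B: How high is the climb, then?

A: The calculation gives a 14.2 kcal/mol barrier in electronic energy above the reactant at its lowest located minimum at ωB97M-V/def2-TZVP//B3LYP-D3(BJ)/def2-SVP in the gas phase. The blind forecast of 30.0 kcal/mol for the barrier in electronic energy above the reactant at its lowest located minimum at ωB97M-V/def2-TZVP//B3LYP-D3(BJ)/def2-SVP in the gas phase was 15.8 kcal/mol too high.

B: The path has a minimum of its own at the reactant end. What does the count from that point come to?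

A: There the climb comes out as an 11.9 kcal/mol barrier in electronic energy above the minimum at the reactant end of the path at ωB97M-V/def2-TZVP//B3LYP-D3(BJ)/def2-SVP in the gas phase.

B: Now keep the same geometries and change only the method. What becomes of the barrier?

A: With the saddle point and the minima on both sides kept as optimised at B3LYP-D3(BJ)/def2-SVP, the barrier in electronic energy above the reactant at its lowest located minimum in the gas phase comes to 12.4 kcal/mol at B3LYP-D3(BJ)/def2-SVP, 9.7 kcal/mol at B3LYP-D3(BJ)/def2-TZVP, 16.0 kcal/mol at PBE0-D3(BJ)/def2-SVP, 14.6 kcal/mol at ωB97X-D/6-311+G(d,p) and 14.2 kcal/mol at ωB97M-V/def2-TZVP.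

B: And each shift, taken singly against the method of the geometries?

A: Set against B3LYP-D3(BJ)/def2-SVP, B3LYP-D3(BJ)/def2-TZVP//B3LYP-D3(BJ)/def2-SVP lowers the barrier, counted from the reactant at its lowest located minimum, by 2.7 kcal/mol, both in electronic energy in the gas phase. Set against B3LYP-D3(BJ)/def2-SVP, PBE0-D3(BJ)/def2-SVP//B3LYP-D3(BJ)/def2-SVP raises the barrier, counted from the reactant at its lowest located minimum, by 3.6 kcal/mol, both in electronic energy in the gas phase. Set against B3LYP-D3(BJ)/def2-SVP, ωB97X-D/6-311+G(d,p)//B3LYP-D3(BJ)/def2-SVP raises the barrier, counted from the reactant at its lowest located minimum, by 2.2 kcal/mol, both in electronic energy in the gas phase.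

B: What do the continuum solvents do to it?

A: Going from the gas phase to a conductor-like polarizable continuum model of acetonitrile at B3LYP-D3(BJ)/def2-SVP, in electronic energy, moves the barrier, counted from the reactant at its lowest located minimum, by 0.2 kcal/mol, which counts as about the same, and going from the gas phase to the SMD (solvation model based on density) continuum model of acetonitrile at B3LYP-D3(BJ)/def2-SVP, in electronic energy, moves the barrier, counted from the reactant at its lowest located minimum, by 0.6 kcal/mol, which counts as about the same. Going from the gas phase to a conductor-like polarizable continuum model of toluene at B3LYP-D3(BJ)/def2-SVP, in electronic energy, moves the barrier, counted from the reactant at its lowest located minimum, by 0.0 kcal/mol, which counts as about the same, and going from the gas phase to the SMD (solvation model based on density) continuum model of toluene at B3LYP-D3(BJ)/def2-SVP, in electronic energy, moves the barrier, counted from the reactant at its lowest located minimum, by 0.8 kcal/mol, which counts as about the same.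

B: Where does the step lead?

A: Along the path the calculation finds a reaction energy of -45.1 kcal/mol in electronic energy between the minima at the two ends of the path at ωB97M-V/def2-TZVP//B3LYP-D3(BJ)/def2-SVP in the gas phase. Beside it stands a reaction energy of -40.5 kcal/mol in electronic energy between the minima at the two ends of the path at B3LYP-D3(BJ)/def2-SVP in the gas phase. Next comes a reaction energy of -44.2 kcal/mol in electronic energy between the separate, relaxed molecules of the two sides at ωB97M-V/def2-TZVP//B3LYP-D3(BJ)/def2-SVP in the gas phase. The blind forecast of -42.0 kcal/mol for the reaction energy in electronic energy between the separate, relaxed molecules of the two sides at ωB97M-V/def2-TZVP//B3LYP-D3(BJ)/def2-SVP in the gas phase was 2.2 kcal/mol too high.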